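`CC(C)/[CH:4]=[S+:3]/[O-:1].C/[CH:8]=[CH:7]\C(F)(F)F`

The structures as drawn put an isopropyl group and one hydrogen on C4 of the sulfine, a methyl group and one hydrogen on C8 of the alkene, and a trifluoromethyl group and one hydrogen on C7: `CC(C)/[CH:4]=[S+:3]/[O-:1].C/[CH:8]=[CH:7]\C(F)(F)F>>CC(C)[C@H:4]1[S:3][O:1][C@@H:8](C)[C@H:7]1C(F)(F)F`. As drawn, from left to right, this step is a 1,3-dipolar cycloaddition of a sulfine (a thiocarbonyl oxide) to an alkene. This sulfine has two forms, and this step starts from the one with the larger group on carbon across from the oxygen; its barrier and reaction energy count from that form alone. The sulfine `CC(C)/[CH:4]=[S+:3]/[O-:1]` is a chain of three atoms, C4, S3 and O1, with a double bond between C4 and S3, a formal positive charge on S3 and a formal negative charge on O1. The alkene `C/[CH:8]=[CH:7]\C(F)(F)F` has its double bond between C7 and C8, with the methyl and trifluoromethyl groups drawn cis to each other. Two bonds form between the ends of the chain and the alkene carbons: C4-C7 at one end and O1-C8 at the other. C4-S3 drops to a single bond, and C7-C8 drops to a single bond. The product `CC(C)[C@H:4]1[S:3][O:1][C@@H:8](C)[C@H:7]1C(F)(F)F` is a five-membered ring containing S3 and O1 as neighbours; both are neutral in it, and C4, C7 and C8 are drawn as stereocentres. Measured from the separated molecules, the two barriers share one level, B3LYP-D3(BJ)/def2-SVP in the gas phase, which also gave geometries and harmonic frequencies; in this class two molecules meet at the saddle point. Vibrations keep half a quantum each even at absolute zero: the zero-point energy; its change on the way to the saddle point goes into the barrier. +1.6 kcal/mol: that is the correction of this step, whose barrier is 4.7 kcal/mol in electronic energy and 6.3 kcal/mol with zero-point energy. Over 491 counted steps of the class: a median correction of +1.5 kcal/mol, +1.3 kcal/mol to +1.8 kcal/mol for four in five; this step's correction lies inside that range. Adding 1.5 kcal/mol to the electronic barrier of each of these steps gave the one with zero-point energy to within 0.3 kcal/mol in at least four cases in five: the margin to keep. Applied here the rule yields 6.2 kcal/mol, the calculation 6.3 kcal/mol; that leaves 0.1 kcal/mol, which is inside the margin. Oxidised sulfur needs a larger basis than def2-SVP. With the geometries unchanged, a better level, ωB97M-V/def2-TZVP, gives this step an electronic barrier of 17.7 kcal/mol.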